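Note to self, start from what sits on the reacting atoms: `CC(=O)[C:1]#[N+:8][O-:7].CCN(C)[C:5]#[N:2]>>CCN(C)[c:5]1[o:7][n:8][c:1](C(C)=O)[n:2]1`. On the left, C1 of the nitrile oxide carries an acetyl group, attached through its carbonyl carbon, and is triple-bonded to N8; N8 holds a formal plus charge and is singly bonded to O7, the atom with the formal minus charge. The other molecule is a nitrile: C5 is triple-bonded to N2, and on C5 sits an amine nitrogen bearing one ethyl and one methyl group. Neither C1 nor C5 bears a hydrogen. The step drawn here, read from left to right, is a 1,3-dipolar cycloaddition of a nitrile oxide to a nitrile. The right side is one neutral molecule, built around a five-membered ring of C5, O7, N8, C1 and N2. Two bonds form: C1-N2 joins the nitrile oxide carbon to the nitrile nitrogen, and O7-C5 joins the oxygen to the nitrile carbon. No pair of atoms loses its connection in the drawing. Both triple bonds of the left side are absent on the right, as are the formal charges of the nitrile oxide. The geometries come from B3LYP-D3(BJ)/def2-SVP and stay the same at both levels; all energies are electronic energies in the gas phase; reaction energies are differences between the separate, relaxed molecules of the two sides. This step's reaction energy reads -64.0 kcal/mol at B3LYP-D3(BJ)/def2-SVP and -57.7 kcal/mol at B3LYP-D3(BJ)/def2-TZVP; that is a shift of +6.3 kcal/mol. Within the class, over 66 counted steps, the median shift is +5.7 kcal/mol and eight of ten fall between +4.7 kcal/mol and +6.2 kcal/mol; this step, one of those counted, lies over that span. With a further step of this class in hand, the class's rule gives that step's reaction energy at B3LYP-D3(BJ)/def2-TZVP as the one at B3LYP-D3(BJ)/def2-SVP plus 5.7 kcal/mol, usually to within 1.0 kcal/mol, as far as that span reaches from the median; it is the shift's spread that the margin measures: how near either level comes to the true value is another matter. This step by the rule: -64.0 kcal/mol plus 5.7 kcal/mol comes to -58.3 kcal/mol; at B3LYP-D3(BJ)/def2-TZVP the calculation gives -57.7 kcal/mol; the difference, 0.6 kcal/mol, is inside the margin; a step beyond the span's end nearer the median can still lie inside the margin, which is the span's longer side.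

How often such an estimate holds was counted on some computed cases of the class; for further cases it may hold less often.

For steps of this kind the more reliable ωB97M-V/def2-TZVP puts the reaction energy about 10 kcal/mol lower than B3LYP-D3(BJ)/def2-TZVP does, which would make it about -68 kcal/mol for this step.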